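The acid `CC[C:7](O)=[O:8]` carries a hydroxyl group and an ethyl group on its carbonyl carbon C7, and O8 is its carbonyl oxygen. The amine `C[CH2:5][CH:6](C)[NH2:2]` has its nitrogen N2 on C6. That same carbon C6 also bears a methyl group and the methylene carbon C5 of an ethyl group. The step as drawn is `CC[C:7](O)=[O:8].C[CH2:5][CH:6](C)[NH2:2]>>[H]/[N:2]=[CH:6]\C.CC[C:7](O)([OH:8])[CH2:5]C`.

Which bonds must change? Reading the two sides against each other, C5-C7 and H2-O8 form, and C6-C5 and N2-H2 break. C6-N2 rises to a double bond, and C7-O8 drops to a single bond. The ethyl group of the amine thus passes from C6 to C7, and H2 passes from N2 to O8. At the transition state the reacting atoms H2, N2, C6, C5, C7 and O8 form a ring of six atoms.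

What should such a shift cost? The forecaster reasoned that a saturated carbon would be far harder to move between two centres than a hydrogen. It argued that C5 had no lone pair or low-lying orbital to bridge with. The forecaster expected the diol to lie uphill of acid plus amine, and it reasoned that both points would push the barrier up.

In what sequence should the atoms move? The forecaster expected the heavy atoms to dominate the transition state and the proton to trail. It reasoned that H2 would stay on the weakly acidic nitrogen until negative character growing on O8 pulled it across. It inferred that N2-H2 would change first and that H2-O8 would complete its change only afterwards.

What shape should the path have? The forecaster pictured a late transition state that would resemble the imine and the diol. It expected two stages through the single saddle, with the carbon migration coming first and the completion of the proton shift coming second.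

The path itself can now be followed from the reactant end. In the calculation, energies are given in electronic energy at B3LYP-D3(BJ)/def2-SVP in the gas phase, unless something else is named, and a barrier is counted from the complex of the two partners. For the bonds, bond orders are Wiberg bond orders in the IAO basis.

Four bonds carry C5 and H2 between their partners, so these four are the ones to watch: C5-C7, H2-O8, C6-C5 and N2-H2. 25% into the stretch of the path in which the bonds change, the electronic energy at B3LYP-D3(BJ)/def2-SVP in the gas phase stands at 57.8 kcal/mol above the complex of the two partners; C5-C7 is 2.60 Å long (bond order 0.05), H2-O8 is 1.70 Å long (0.08), C6-C5 is 2.13 Å long (0.73), N2-H2 is 1.03 Å long (0.83).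

Where along this stretch does the top of the path lie? The transition state comes at 57% of the stretch of the path in which the bonds change. The blind forecast that the transition state would be late does not hold: judged by how far the bond changes have come, the transition state is central.

How high is that saddle point? The climb comes out as a barrier in electronic energy above the complex of the two partners at B3LYP-D3(BJ)/def2-SVP in the gas phase that comes to 81.5 kcal/mol. Next to it stands a barrier in electronic energy above the complex of the two partners at ωB97M-V/def2-TZVP//B3LYP-D3(BJ)/def2-SVP in the gas phase that comes to 89.1 kcal/mol. On the height of the climb, the blind forecast of 62.0 kcal/mol for the barrier in electronic energy above the complex of the two partners at B3LYP-D3(BJ)/def2-SVP in the gas phase was 19.5 kcal/mol too low.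

What do the four bonds look like at the saddle point, set against one another? C6-C5 is further along than C5-C7 at the transition state, and at the transition state, N2-H2 is less advanced than C6-C5. On the side of the forming bonds, at the transition state, C5-C7 is further along than H2-O8. For the two bonds of the moving hydrogen, at the transition state, N2-H2 and H2-O8 are about equally far along.

Do the bonds change together or one after the other? Along the path H2-O8 lags behind C6-C5, and along the path N2-H2 lags behind C6-C5. The carbon that moves gives one mark for this: C6-C5 is half changed at 44% of the stretch of the path in which the bonds change. The two bonds to H2 give two more: H2-O8 is half changed at 64% of that stretch, and N2-H2 is half changed at 64% of that stretch. The blind forecast that the path would run in two stages does not hold: the path runs in one stage. As to the sequence at H2, the forecast that N2-H2 would change before H2-O8 along the path stays open: the calculation does not settle it.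

What remains of the four bonds beyond the saddle point? 98% into the stretch of the path in which the bonds change, the electronic energy at B3LYP-D3(BJ)/def2-SVP in the gas phase stands at 45.1 kcal/mol above the complex of the two partners; C5-C7 is 1.70 Å long (bond order 0.91), H2-O8 is 0.99 Å long (0.70), C6-C5 is 2.79 Å long (0.01), N2-H2 is 1.59 Å long (0.18). The point at 98% of that stretch is not the path's end: its energy stands 23.9 kcal/mol above the minimum at the product end of the path. The step has a reaction energy of 21.2 kcal/mol in electronic energy between the minima at the two ends of the path at B3LYP-D3(BJ)/def2-SVP in the gas phase.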